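The structures of `C[C:3]#[N+:7][C-:10](c1ccccc1Cl)[CH:6]=[C:1](C)[CH3:9]>>C/[CH:3]=[N:7]/[C:10](c1ccccc1Cl)=[CH:6]\[C:1](C)=[CH2:9]` hold the whole question. On the left, the nitrile carbon C3 bears a methyl group and is triple-bonded to N7, which carries the formal positive charge. N7 is joined to C10, which carries the formal negative charge. C10 bears a chlorophenyl ring, with the chlorine ortho to C10, and the vinyl carbon C6. C6 is double-bonded to C1, and C1 bears two methyl groups, one of them C9, which carries the hydrogen that moves, H9. On the right, both formal charges are gone. C3 bears the former H9 beside its methyl group and is double-bonded to N7. H9-C9 breaks and H9-C3 forms. C9-C1 rises to a double bond, C1-C6 drops to a single bond, and C6-C10 rises to a double bond. As drawn, from left to right, this step is a [1,6] shift of hydrogen from a methyl group, cis to the dipole on the far carbon of the vinyl group, to the nitrile carbon of a C-vinyl nitrile ylide, giving a 2-azatriene.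

The saddle point and the minima on both sides were optimised at B3LYP-D3(BJ)/def2-SVP in the gas phase. How high is the barrier at that level, and what reaction energy goes with it? What do single points at other levels give on those geometries, and by how much does each differ from the geometry's own level?

Unless something else is named, barriers are counted from the reactant at its lowest located minimum and given in electronic energy, in the gas phase, at B3LYP-D3(BJ)/def2-SVP. In the calculation, the passage of H9 from C9 to C3 costs a barrier of 12.3 kcal/mol at B3LYP-D3(BJ)/def2-SVP in the gas phase, in electronic energy, above the reactant at its lowest located minimum. Keeping the functional and changing the basis set gives a barrier of 13.4 kcal/mol at B3LYP-D3(BJ)/def2-TZVP//B3LYP-D3(BJ)/def2-SVP in the gas phase, in electronic energy, above the reactant at its lowest located minimum. A change of functional brings a barrier of 11.2 kcal/mol at PBE0-D3(BJ)/def2-TZVP//B3LYP-D3(BJ)/def2-SVP in the gas phase, in electronic energy, above the reactant at its lowest located minimum. The next functional appears with two basis sets, and one of them gives a barrier of 16.0 kcal/mol at M06-2X/6-311+G(d,p)//B3LYP-D3(BJ)/def2-SVP in the gas phase, in electronic energy, above the reactant at its lowest located minimum. The other gives a barrier of 16.4 kcal/mol at M06-2X/def2-TZVP//B3LYP-D3(BJ)/def2-SVP in the gas phase, in electronic energy, above the reactant at its lowest located minimum. The remaining level gives a barrier of 14.4 kcal/mol at ωB97X-D/def2-TZVP//B3LYP-D3(BJ)/def2-SVP in the gas phase, in electronic energy, above the reactant at its lowest located minimum.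

Now the step as a whole. The calculation gives a -20.7 kcal/mol reaction energy at B3LYP-D3(BJ)/def2-SVP in the gas phase, in electronic energy, between the reactant and the product, each at its lowest located minimum. In the same sequence of levels come a -22.2 kcal/mol reaction energy at B3LYP-D3(BJ)/def2-TZVP//B3LYP-D3(BJ)/def2-SVP in the gas phase, in electronic energy, between the reactant and the product, each at its lowest located minimum and a -22.2 kcal/mol reaction energy at PBE0-D3(BJ)/def2-TZVP//B3LYP-D3(BJ)/def2-SVP in the gas phase, in electronic energy, between the reactant and the product, each at its lowest located minimum. The two entries for the next functional are a -24.2 kcal/mol reaction energy at M06-2X/6-311+G(d,p)//B3LYP-D3(BJ)/def2-SVP in the gas phase, in electronic energy, between the reactant and the product, each at its lowest located minimum and a -23.5 kcal/mol reaction energy at M06-2X/def2-TZVP//B3LYP-D3(BJ)/def2-SVP in the gas phase, in electronic energy, between the reactant and the product, each at its lowest located minimum. The sequence closes with a -23.8 kcal/mol reaction energy at ωB97X-D/def2-TZVP//B3LYP-D3(BJ)/def2-SVP in the gas phase, in electronic energy, between the reactant and the product, each at its lowest located minimum.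

The barriers can now be set against the geometry's own level, in the same sequence. For the functional of the geometries, where the basis set alone differs, with B3LYP-D3(BJ)/def2-SVP as the reference, B3LYP-D3(BJ)/def2-TZVP//B3LYP-D3(BJ)/def2-SVP gives a barrier, counted from the reactant at its lowest located minimum, that is 1.1 kcal/mol higher, in electronic energy in the gas phase. Among the other functionals, with B3LYP-D3(BJ)/def2-SVP as the reference, PBE0-D3(BJ)/def2-TZVP//B3LYP-D3(BJ)/def2-SVP gives a barrier, counted from the reactant at its lowest located minimum, that is 1.1 kcal/mol lower, in electronic energy in the gas phase. Turning to the functional with two basis sets, with B3LYP-D3(BJ)/def2-SVP as the reference, M06-2X/6-311+G(d,p)//B3LYP-D3(BJ)/def2-SVP gives a barrier, counted from the reactant at its lowest located minimum, that is 3.7 kcal/mol higher, in electronic energy in the gas phase. For its second basis set, with B3LYP-D3(BJ)/def2-SVP as the reference, M06-2X/def2-TZVP//B3LYP-D3(BJ)/def2-SVP gives a barrier, counted from the reactant at its lowest located minimum, that is 4.1 kcal/mol higher, in electronic energy in the gas phase. Closing the sequence, with B3LYP-D3(BJ)/def2-SVP as the reference, ωB97X-D/def2-TZVP//B3LYP-D3(BJ)/def2-SVP gives a barrier, counted from the reactant at its lowest located minimum, that is 2.1 kcal/mol higher, in electronic energy in the gas phase.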